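Notes to self on a pair that differs in one group. Reading the structures as drawn: the aldehyde `C[CH:6]=[O:3]` has a methyl group and a hydrogen on C6, and O3 is double-bonded to C6. The alkene partner in the hydrogen member is `N[CH:2]=[CH2:9]`: C2 bears the amino group and a hydrogen, and C9 is a plain methylene end. In the methyl member the partner is `C[C:2](N)=[CH2:9]`, where the hydrogen on C2 is replaced by a methyl group. Nothing else is touched.

The whole reaction for the hydrogen member is `C[CH:6]=[O:3].N[CH:2]=[CH2:9]>>C[CH:6]1[O:3][CH2:9][CH:2]1N`, and for the methyl member `C[CH:6]=[O:3].C[C:2](N)=[CH2:9]>>C[C@@H:6]1[O:3][CH2:9][C@:2]1(C)N`. Two new bonds close a ring of four atoms: C6-C2 forms and O3-C9 forms. The double bond C2-C9 drops to a single bond, and C6-O3 drops to a single bond as well. The changed group sits directly on C2, an atom that gains a bond. In the product of the methyl member C2 has four non-hydrogen neighbours: C6, C9, the nitrogen and the methyl carbon.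

What one would expect from the structures alone: the forecaster reasoned that the extra methyl group on C2 would press against the groups on C6 in the tight four-membered transition state. The forecaster thought that the methyl group's electron donation would be a small effect, and that it would mostly cancel. The forecaster concluded that the spatial effect should decide, with the hydrogen member getting the lower barrier by a moderate margin.

Conventions before any energy: what follows is electronic energy at B3LYP-D3/TZVP in the gas phase wherever nothing else is named, with each barrier counted from the separate reactants, each as the data set optimised it on its own. The energies are the RGD1 data set's own, at B3LYP-D3/TZVP; the set assigned each saddle point to its reaction with a trained classifier and reports no path followed from any of them at a DFT level; bond orders and charges are ours, at B3LYP-D3(BJ)/def2-SVP on the data set's geometries.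

Now the effect of the swap on the barrier: the barrier in electronic energy at B3LYP-D3/TZVP in the gas phase (above the separate reactants, each as the data set optimised it on its own) of the methyl member lies 1.6 kcal/mol above that of the hydrogen member. On which member comes out below: the blind forecast that the hydrogen member would have the lower barrier holds: the barrier in electronic energy at B3LYP-D3/TZVP in the gas phase (above the separate reactants, each as the data set optimised it on its own) for the methyl member, 67.4 kcal/mol, is higher than that for the hydrogen member, 65.8 kcal/mol. On the size of the gap: the blind forecast of 3.0 kcal/mol for the gap by which the hydrogen member would lie below the other, both barriers taken in electronic energy at B3LYP-D3/TZVP in the gas phase (above the separate reactants, each as the data set optimised it on its own), came out 1.4 kcal/mol too large, which counts as a hit.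

Next, the two saddle points side by side. A note on definitions: the bond orders are of Wiberg's kind, in the IAO basis, at B3LYP-D3(BJ)/def2-SVP on the data set's geometries. The methyl group stands on C2. The bond to ask about is the one between C2 and C6. For its length the calculation gives that C6-C2 at the transition state of the hydrogen member, 1.98 Å, and C2-C6 at the transition state of the methyl member, 1.97 Å, are about the same. For its share of change, the share of its change in bond order that C6-C2 has made at the transition state of the hydrogen member, 45%, and the share of its change in bond order that C2-C6 has made at the transition state of the methyl member, 45%, are about the same.

Then the carbon-oxygen bond at the methylene end, one atom away from the changed group. The calculation gives that O3-C9 at the transition state of the hydrogen member, 2.01 Å, and C9-O3 at the transition state of the methyl member, 2.01 Å, are about the same. On bond order, the share of its change in bond order that O3-C9 has made at the transition state of the hydrogen member, 36%, and the share of its change in bond order that C9-O3 has made at the transition state of the methyl member, 35%, are about the same.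

On where the saddle point lies between the two sides: the transition state is central in both members.

Finally the energy of the step as a whole: the reaction energy in electronic energy at B3LYP-D3/TZVP in the gas phase (between the molecules of the two sides, each as the data set optimised it on its own) for the hydrogen member, 4.4 kcal/mol, and that for the methyl member, 4.6 kcal/mol, are about the same.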